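Seeing `C/[N:1]=[CH:6]/[O:3][c:4]1ccc(-c2ccccc2F)cn1>>C[N:1]([CH:6]=[O:3])[c:4]1ccc(-c2ccccc2F)cn1`, the forecaster thought of the pyridine ring walking from O3 over to N1. As drawn, from left to right, this step is a Chapman rearrangement.

Reading the drawing slowly. On the left, N1 carries the methyl group and is double-bonded to C6. C6 carries one hydrogen and is single-bonded to O3. O3 is joined to C4, the pyridine carbon next to the ring nitrogen, and the pyridine also carries a fluorophenyl group. On the right, N1 carries the methyl group, C6 and C4, and C6 is a formyl carbon double-bonded to O3. So C4-N1 forms and C4-O3 breaks, O3-C6 rises to a double bond and C6-N1 drops to a single bond. The methyl group stays on N1 and the hydrogen stays on C6. The pyridine ring and the fluorophenyl group are drawn alike on both sides, and neither structure has a formal charge.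

Now the forecast. The forecaster reasoned that the lone pair on N1 would have to attack C4 with C4 still bound to O3. The forecaster pictured N1, C6, O3 and C4 closing a small ring at the transition state. It reasoned that this geometric constraint would be the main cost of the step. The migrating ring should help, though. Sitting beside the ring nitrogen, C4 should accept a nucleophile readily. Negative charge building in the ring during the shift should spread onto the ring nitrogen. The fluorophenyl group was thought to add a little further withdrawal. The methyl group on N1 should keep that nitrogen a reasonable nucleophile. The forecaster expected little trouble in the ring from the small formyl carbon C6. All this should bring the barrier down against a plain phenyl ring, but the forecaster still expected a slow rearrangement.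

For the transition state, both bonds to C4 should be partial. The forecaster reasoned that the activated ring carbon would let the nitrogen attack run somewhat ahead, with the carbon-oxygen bond only moderately stretched. It concluded that the structure would be balanced between reactant and product, which would make it central.

On to the computed path. The level is ωB97M-V/def2-TZVP//B3LYP-D3(BJ)/def2-SVP in the gas phase, the energies are given in electronic energy with zero-point energy and a barrier is counted from the minimum at the reactant end of the path, unless something else is named. For the step as a whole, the calculation arrives at a reaction energy of -19.8 kcal/mol between the minima at the two ends of the path, in electronic energy with zero-point energy at ωB97M-V/def2-TZVP//B3LYP-D3(BJ)/def2-SVP in the gas phase.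

How high is the climb? On the geometries optimised at B3LYP-D3(BJ)/def2-SVP, the saddle point's and those of the minima on both sides, the barrier in electronic energy with zero-point energy above the minimum at the reactant end of the path in the gas phase comes to 37.0 kcal/mol at B3LYP-D3(BJ)/def2-SVP, 37.4 kcal/mol at B3LYP-D3(BJ)/def2-TZVP, 40.6 kcal/mol at M06-2X/6-311+G(d,p), 35.9 kcal/mol at PBE0-D3(BJ)/def2-TZVP and 38.6 kcal/mol at ωB97M-V/def2-TZVP. The blind forecast of 32.0 kcal/mol for the barrier in electronic energy with zero-point energy above the minimum at the reactant end of the path at ωB97M-V/def2-TZVP//B3LYP-D3(BJ)/def2-SVP in the gas phase came out 6.6 kcal/mol too low.

The maximum on this path is a saddle point with a single imaginary frequency of 562i cm-1. The path has a single stage.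

Next, the geometry. On the nitrogen side, the optimised path ends with C4-N1 at 1.41 Å at the product end of the path. The optimised structure has C4-N1 at 1.83 Å at the transition state; the forecast of 1.95 Å for C4-N1 came out 0.12 Å too long, which counts as a hit. On the oxygen side, the path starts from C4-O3 at 1.38 Å at the reactant end of the path. The computed structure has C4-O3 at 1.71 Å at the transition state; the forecast of 1.85 Å for C4-O3 came out 0.14 Å too long, which counts as a hit.

What about the electrons in these bonds? The charges are IAO charges and the bond orders are of Wiberg's kind, in the IAO basis, at B3LYP-D3(BJ)/def2-SVP. The two bonds on the ring carbon show a C4-N1 bond order of 0.49 at the transition state and a C4-O3 bond order of 0.55. The chain between the two heteroatoms shows an O3-C6 bond order of 1.30 and a C6-N1 bond order of 1.60.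

Charges next, each atom beside itself. The calculation pairs C4 with a charge of 0.33 e at the reactant end of the path with C4 with a charge of 0.35 e at the transition state. The oxygen pair is O3 with a charge of -0.32 e at the reactant end of the path and O3 with a charge of -0.38 e at the transition state. The nitrogen pair is N1 with a charge of -0.31 e at the reactant end of the path and N1 with a charge of -0.22 e at the transition state.

Then the motion along the path. Along the path C4-N1 and C4-O3 change together. C4-N1 makes up 44% of the stretching of the two forming and breaking bonds in the imaginary mode, and C4-O3 makes up 56% of the stretching of the two forming and breaking bonds in the imaginary mode.

How far have the bonds come? C4-N1 has covered 46% of the way to its product bond order at the transition state, and C4-O3 has covered 43% of the way to its product bond order. The two forming and breaking bonds have made 44% of their change in bond order on average. The blind forecast that the transition state would be central holds: the transition state is central.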